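The groups on the reacting atoms can be read from the drawing of the step: `CC(C)O[c:5]1[n:1][n:2][cH:4][n:10][n:11]1.[CH:9]#[CH:3]>>CC(C)O[C@:5]12[N:1]=[N:2][C@H:4]([N:10]=[N:11]1)[CH:3]=[CH:9]2`. As drawn, from left to right, this step is a Diels-Alder reaction of an azine with an alkyne. On the left, the azine is a six-membered ring of four nitrogen atoms and two carbon atoms. Its ring carbon C5 carries an isopropoxy group through oxygen, and C4, across the ring from C5, carries a hydrogen atom. The alkyne partner is ethyne, in which C9 and C3 share a triple bond and each carries a hydrogen atom. The two ring carbons differ in what they carry; the two alkyne carbons do not. On the right stands one bicyclic molecule with C5 and C4 as its bridgeheads, spanned by three bridges of two atoms each: N1 and N2, N11 and N10, C9 and C3. Two bonds form: C5-C9 joins the isopropoxy-bearing carbon to one alkyne carbon, and C4-C3 joins the hydrogen-bearing carbon to the other. C9-C3, a triple bond on the left, is a double bond on the right. C5-N1, C5-N11, N10-C4 and N2-C4 each drop to a single bond. N1-N2 and N11-N10 each rise to a double bond. Each of C5 and C4 has three bonded neighbours on the left and four on the right. The class is one in which two molecules become one; both reaction energies are differences between the separate, relaxed molecules of the two sides, product side less reactant side; energies, geometries and harmonic frequencies alike come from B3LYP-D3(BJ)/def2-SVP, gas phase; for the free energies every species is an ideal gas at 1 atm and 298.15 K; the entropy term is minus the temperature times the change of entropy, product side less reactant side, a plus sign for entropy lost. A correction of +14.4 kcal/mol leads from this step's reaction energy of -37.1 kcal/mol in electronic energy to -22.7 kcal/mol in free energy. The entropy term alone comes to +12.4 kcal/mol: the product is one molecule where two moved and turned freely, and that motion is now vibration; the rest of the correction, +2.0 kcal/mol, is zero-point energy and thermal enthalpy. Class aside, over 30,148 computed steps in which two molecules become one, none larger than 28 non-hydrogen atoms, the corrections have +18.1 kcal/mol as their median, and four in five of them lie from +16.0 kcal/mol to +19.8 kcal/mol; so the rule by the count of molecules reads, for a step of no known class: its electronic reaction energy plus 18.1 kcal/mol, with 2.1 kcal/mol as the margin. That count is mostly of cycloadditions, though, and a whole class of any kind can lie outside its margin, often at about 15 kcal/mol. Taken by itself, this class has 182 counted steps with a median correction of +17.7 kcal/mol, and +15.7 kcal/mol to +19.3 kcal/mol holds four in five; the step told here stands under that range. For a further step of the class: add 17.7 kcal/mol to its electronic reaction energy to obtain the one in free energy; margin 2.0 kcal/mol, that range's farthest reach from its median, which covers at least four in five of the counted steps; the two margins come from how far the corrections scatter; the error of the level itself is in neither. For this step the count of molecules alone leads to -19.0 kcal/mol, the calculation to -22.7 kcal/mol: a gap of 3.7 kcal/mol, outside the count's margin of 2.1 kcal/mol. With the class known, -37.1 kcal/mol plus 17.7 kcal/mol comes to -19.4 kcal/mol, which leaves 3.3 kcal/mol to the computed -22.7 kcal/mol, outside the class's margin of 2.0 kcal/mol; here the class's rule comes nearer.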